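`c1coc([C@H:4]2[N:5]=[CH:9][CH2:1]2)c1`

What separates the two paths on which the four-membered ring of the furan-bearing reactant opens, one to the E-imine and one to the Z-imine?

C1-C4 has to break, and it is the one bond lost outright; it joins the methylene carbon C1 to C4, the ring carbon that bears the furan ring. In the same step N5-C4 rises to a double bond, C1-C9 rises to a double bond, and C9-N5 drops to a single bond. The furan ring keeps its bonds as drawn, and C4 and C9 each keep their hydrogen. On the product side an open chain runs from the furan ring through C4 and N5 to C9, and then on to the methylene end C1.

Written out with its labels, the E-imine path is `c1coc([C@H:4]2[N:5]=[CH:9][CH2:1]2)c1>>c1coc(/[CH:4]=[N:5]/[CH:9]=[CH2:1])c1`, and the Z-imine path is `c1coc([C@@H:4]2[N:5]=[CH:9][CH2:1]2)c1>>c1coc(/[CH:4]=[N:5]\[CH:9]=[CH2:1])c1`. The two drawings of the reactant are mirror images, but either enantiomer can take either path. Both paths have this same list of bond changes. The difference lies in the name of the product: N5-C4 ends as an E double bond on one path and as a Z double bond on the other. That leaves three questions. How long is C1-C4 at each transition state? How far has the whole set of changing bonds come there? How high is each barrier, and what goes along with it?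

The breaking bond comes first, and the optimised structures show a C1-C4 distance of 2.09 Å at the E-imine transition state and a C1-C4 distance of 2.17 Å at the Z-imine transition state. Now the whole set of changing bonds. Bond orders are Wiberg bond orders in the IAO basis, at B3LYP-D3(BJ)/def2-SVP, and the transition state is central in both paths.

The heights of the two saddle points come next. What follows is electronic energy at ωB97M-V/def2-TZVP on geometries from B3LYP-D3(BJ)/def2-SVP in the gas phase wherever nothing else is named, with each barrier counted from the reactant at its lowest located minimum. In the calculation, from the E-imine path to the Z-imine path the barrier in electronic energy above the reactant at its lowest located minimum at ωB97M-V/def2-TZVP//B3LYP-D3(BJ)/def2-SVP in the gas phase goes up by 9.7 kcal/mol, from 29.6 kcal/mol to 39.3 kcal/mol. The E-imine path is favoured over the Z-imine path, of the paths computed. Beside this stands a second pair of barriers, and the barrier in electronic energy above the reactant at its lowest located minimum at B3LYP-D3(BJ)/def2-SVP in the gas phase on the Z-imine path, 33.8 kcal/mol, is higher than that on the E-imine path, 24.8 kcal/mol.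

Now the products. Each path ends in its own imine, and the reaction energy in electronic energy between the separate, relaxed molecules of the two sides at ωB97M-V/def2-TZVP//B3LYP-D3(BJ)/def2-SVP in the gas phase on the Z-imine path, -4.3 kcal/mol, is higher than that on the E-imine path, -8.7 kcal/mol.

Back at the saddle points, C1-C4 at the Z-imine transition state, 2.17 Å, is longer than that bond at the E-imine transition state, 2.09 Å. Does the barrier go along with the C1-C4 distance at the transition state?

In this pair the lower barrier in electronic energy above the reactant at its lowest located minimum at ωB97M-V/def2-TZVP//B3LYP-D3(BJ)/def2-SVP in the gas phase goes with the shorter C1-C4 distance at the transition state.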